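`O=c1o[cH:7][cH:6][cH:2][cH:5]1.C/[CH:4]=[CH:3]/C>>C[C@@H:4]1[C@H:5]2C(=O)O[C@H:7]([CH:6]=[CH:2]2)[C@H:3]1C`

`O=c1o[cH:7][cH:6][cH:2][cH:5]1.COB(OC)/[CH:4]=[CH:3]/C>>COB(OC)[C@@H:4]1[C@H:5]2C(=O)O[C@H:7]([CH:6]=[CH:2]2)[C@H:3]1C`

Each of the two reactions drawn here, read from left to right, is a Diels-Alder reaction of a 2-pyrone with an alkene.

Same in both: the pyrone `O=c1o[cH:7][cH:6][cH:2][cH:5]1` is the diene. Its ring holds a ring oxygen and five carbons, one of them the carbonyl carbon. Going round from the carbonyl carbon: ring oxygen, C7, C6, C2, C5, and back. So C5 stands next to the carbonyl carbon and C7 next to the ring oxygen, with double bonds drawn at C5-C2 and C6-C7.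

The alkene is `C/[CH:4]=[CH:3]/C` in the methyl member and `C/[CH:3]=[CH:4]/B(OC)OC` in the dimethoxyboryl member. Its reacting carbons are C4 and C3, and C3 carries a methyl group in both.

Two bonds form in both reactions: C5-C4 and C7-C3. No bond breaks outright. C5-C2, C6-C7 and C4-C3 each drop to a single bond, and C2-C6 rises to a double bond.

The one change sits on C4: a methyl group in the methyl member, a dimethoxyboryl group, attached through boron, in the dimethoxyboryl member. C4 is itself a reacting atom, so the group stands directly on a carbon that gains a bond.

The products are `C[C@H:4]1[C@H:3](C)[C@H:7]2[CH:6]=[CH:2][C@@H:5]1C(=O)O2` and `COB(OC)[C@H:4]1[C@H:3](C)[C@H:7]2[CH:6]=[CH:2][C@@H:5]1C(=O)O2`, bridged bicyclic lactones. C5 and C7 are the bridgeheads, joined through C2 and C6, through C4 and C3, and through the carbonyl carbon and the ring oxygen.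

Both media are asked on one set of geometries, optimised in the gas phase; both members' barriers are counted from the separated molecules; the barriers are told in electronic energy, all of them at B3LYP-D3(BJ)/def2-SVP; which barrier is the lower is said only for gaps over 1.0 kcal/mol.

In the gas phase the barrier is 17.9 kcal/mol for the methyl member and 12.7 kcal/mol for the dimethoxyboryl member: the two lie 5.2 kcal/mol apart, and the dimethoxyboryl member has the lower barrier.

The barriers in a conductor-like polarizable continuum model of acetonitrile are 18.0 kcal/mol for the methyl member and 13.7 kcal/mol for the dimethoxyboryl member, a gap of 4.3 kcal/mol with the dimethoxyboryl member as the lower.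

The barriers move by +0.1 kcal/mol for the methyl member and by +1.0 kcal/mol for the dimethoxyboryl member between the gas phase and the conductor-like model of acetonitrile: the gap (the dimethoxyboryl member's barrier less the methyl member's) goes from -5.2 kcal/mol to -4.3 kcal/mol and so moves by 0.9 kcal/mol.

With 178 pairs of 125 reactions of this class counted, the median size of a barrier's move is 0.6 kcal/mol, that of a gap's move 0.7 kcal/mol; 1.2 kcal/mol or less holds for eight of ten gaps; the order that is called in the gas phase, in 128 pairs, stands in the conductor-like model of acetonitrile in 111, is turned round in none and is too close to call in 17; the count holds this pair too.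

Should a further pair of this class come up, carry the gap over from the gas phase to the conductor-like model of acetonitrile unchanged and allow 1.2 kcal/mol, which covers eight cases of ten; a barrier by itself moves by 0.6 kcal/mol in the median, no further than a gap (0.7 kcal/mol); the 1.2 kcal/mol comes from the spread of the gaps' moves and holds nothing of the error of the continuum model.

For this pair the gap's move is 0.9 kcal/mol: within the 1.2 kcal/mol of eight in ten; the pair's order holds: the dimethoxyboryl member has the lower barrier in the gas phase and in the conductor-like model of acetonitrile.

How often such an estimate holds was counted on some computed cases of the class; for further cases it may hold less often.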